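The bonds to make and break in `[cH:8]1[cH:9][n:10][n:7][cH:1][n:2]1.CN(C)[CH:4]=[CH2:6]>>CN(C)[C@@H:4]1[C@H:9]2[CH:8]=[N:2][C@H:1]([N:7]=[N:10]2)[CH2:6]1` can be named straight from the drawing: C9-C4 and C1-C6 form, and no bond breaks outright. As drawn, from left to right, this step is a Diels-Alder reaction of an azine with an alkene. The rest is a reshuffle of bond orders. C4-C6 drops to a single bond, and the dimethylamino group stays on C4. In the six-membered ring of the azine, C9-N10, N7-C1, C8-C9 and C1-N2 each drop to a single bond, while N10-N7 and C8-N2 each rise to a double bond. C1 and C9 stand opposite each other in that ring, and the two alkene carbons bridge them. In the product they are linked three ways: through N7 and N10, through N2 and C8, and through C6 and C4.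

Anyone planning this step wants to know two things. How high is the saddle point above the two separated molecules, and what is the energy difference between the two sides? And how far do those answers differ from one level to another?

The saddle point and the minima on both sides were optimised at B3LYP-D3(BJ)/def2-SVP, and each other level here is a single point on those geometries. For the energies, unless something else is named, an energy here is an electronic energy at B3LYP-D3(BJ)/def2-SVP in the gas phase, and a barrier is counted from the separated molecules. This step faces a barrier in electronic energy above the separated molecules at B3LYP-D3(BJ)/def2-SVP in the gas phase that comes to 10.1 kcal/mol. Between azine plus alkene and the product, the calculation finds a reaction energy in electronic energy between the separate, relaxed molecules of the two sides at B3LYP-D3(BJ)/def2-SVP in the gas phase that comes to -8.8 kcal/mol.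

The next level is a change of basis set alone. The saddle point now stands at a barrier in electronic energy above the separated molecules at B3LYP-D3(BJ)/def2-TZVP//B3LYP-D3(BJ)/def2-SVP in the gas phase that comes to 14.1 kcal/mol. In electronic energy in the gas phase, the change from B3LYP-D3(BJ)/def2-SVP to B3LYP-D3(BJ)/def2-TZVP//B3LYP-D3(BJ)/def2-SVP raises the barrier, counted from the separated molecules, by 4.0 kcal/mol. The step as a whole comes out with a reaction energy in electronic energy between the separate, relaxed molecules of the two sides at B3LYP-D3(BJ)/def2-TZVP//B3LYP-D3(BJ)/def2-SVP in the gas phase that comes to -3.5 kcal/mol.

The last level is a change of functional and basis set together. Here the saddle point stands at a barrier in electronic energy above the separated molecules at ωB97X-D/6-311+G(d,p)//B3LYP-D3(BJ)/def2-SVP in the gas phase that comes to 13.2 kcal/mol. In electronic energy in the gas phase, the change from B3LYP-D3(BJ)/def2-SVP to ωB97X-D/6-311+G(d,p)//B3LYP-D3(BJ)/def2-SVP raises the barrier, counted from the separated molecules, by 3.2 kcal/mol. For the two sides of the step, the answer is a reaction energy in electronic energy between the separate, relaxed molecules of the two sides at ωB97X-D/6-311+G(d,p)//B3LYP-D3(BJ)/def2-SVP in the gas phase that comes to -12.7 kcal/mol.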